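The drawing `CC(C)[C:8](C(C)C)=[CH:1][CH2:6][N:3]=[N+:9]=[N-:4]>>CC(C)[C:8](C(C)C)([CH:1]=[CH2:6])[N:4]=[N+:9]=[N-:3]` puts two isopropyl groups on C8, one reacting end of the allyl unit, two hydrogens on C6, the other end, and one hydrogen on the middle atom C1. As drawn, from left to right, this step is a [3,3]-sigmatropic shift of an allylic azide (Winstein rearrangement). The reactant `CC(C)[C:8](=[CH:1][CH2:6][N:3]=[N+:9]=[N-:4])C(C)C` is a trisubstituted alkene: C8 and C1 share the double bond, and C6 is a methylene carbon between C1 and the azide group, which is tied to C6 through N3. In that azide N9 is the central nitrogen with the formal positive charge, and N4 is the terminal nitrogen with the formal negative charge. The new bond N4-C8 forms between that terminal nitrogen and the disubstituted alkene carbon, and N3-C6 breaks in the same step. C6-C1 rises to a double bond and C1-C8 drops to a single bond. The product `[CH2:6]=[CH:1][C:8]([N:4]=[N+:9]=[N-:3])(C(C)C)C(C)C` is a tertiary azide: C8 now bears N4, both isopropyl groups and a vinyl group with C6 as its methylene end, and N3 is the terminal nitrogen with the formal negative charge. Geometries from B3LYP-D3(BJ)/def2-SVP; on them electronic energies in the gas phase, barriers from the reactant at its lowest located minimum. From B3LYP/def2-SVP to B3LYP-D3(BJ)/def2-SVP this step's barrier goes from 27.0 kcal/mol to 23.3 kcal/mol: by -3.7 kcal/mol. Eight of ten of the 71 steps of its class computed alike show a move between -3.1 kcal/mol and -2.0 kcal/mol, with a median of -2.7 kcal/mol: this step lies under the lower end of that span. For a next step computed alike expect the barrier at B3LYP-D3(BJ)/def2-SVP within 0.7 kcal/mol of its barrier at B3LYP/def2-SVP plus the class's median: of the steps counted, eight of ten or more bear that out. Taken as it is, this step's barrier at B3LYP/def2-SVP misses the one at B3LYP-D3(BJ)/def2-SVP by 3.7 kcal/mol; with the median added the sum reads 24.3 kcal/mol and misses by 1.0 kcal/mol: outside the allowance. This step belongs to the 71 steps counted.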